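What sits on the reacting atoms in `C[C:1](=[CH2:5])[O:7][CH2:8]/[CH:4]=[CH:6]/c1ccc(F)cc1>>C[C:1]([CH2:5][C@@H:6](c1ccc(F)cc1)[CH:4]=[CH2:8])=[O:7]`? C1 carries a methyl group and is joined to O7, and C8 is a methylene end on that oxygen. C6 bears the para-fluorophenyl ring, while C5 is a bare methylene end. What must change can also be read off the drawing: C5-C6 forms and O7-C8 breaks, C1-O7 and C8-C4 each rise to a double bond, and C5-C1 and C4-C6 each drop to a single bond.

As drawn, from left to right, this step is a Claisen-type [3,3]-sigmatropic rearrangement of an allyl vinyl or allyl aryl ether, sulfide or amine.

At the saddle point the reacting atoms form a ring of six atoms, a chair.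

How high should this step climb, judged from the structures alone? The forecaster reasoned that the methyl group on C1 should ease the climb by stabilizing partial positive character on the enol ether side. The forecaster expected the fluorophenyl ring on C6 to delocalize partial radical or cationic character as the carbon-oxygen bond stretched. It reasoned that this conjugation should put the barrier below that of an unsubstituted allyl vinyl ether. And how much energy should the step release? The forecaster argued that a carbon-carbon pi bond and a carbon-oxygen single bond would be traded for a stronger carbonyl pi bond and a new carbon-carbon single bond. It expected that exchange to release energy, and it thought the lost conjugation between ring and alkene would offset part of it.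

What has to be known next is which energy is meant. Energies are given in electronic energy at ωB97M-V/def2-TZVP//B3LYP-D3(BJ)/def2-SVP in the gas phase and a barrier is counted from the reactant at its lowest located minimum, unless something else is named. For the saddle point of this step the calculation finds a barrier that comes to 32.4 kcal/mol in electronic energy above the reactant at its lowest located minimum at ωB97M-V/def2-TZVP//B3LYP-D3(BJ)/def2-SVP in the gas phase. On that height, the blind forecast of 27.0 kcal/mol for the barrier in electronic energy above the reactant at its lowest located minimum at ωB97M-V/def2-TZVP//B3LYP-D3(BJ)/def2-SVP in the gas phase was 5.4 kcal/mol too low.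

But is a bare electronic number the one to trust? Counting zero-point energy, the calculation has a barrier that comes to 31.0 kcal/mol in electronic energy with zero-point energy above the reactant at its lowest located minimum at ωB97M-V/def2-TZVP//B3LYP-D3(BJ)/def2-SVP in the gas phase. With enthalpy the figure becomes a barrier that comes to 30.6 kcal/mol in enthalpy above the reactant at its lowest located minimum at ωB97M-V/def2-TZVP//B3LYP-D3(BJ)/def2-SVP in the gas phase. Harmonic free energy gives a barrier that comes to 32.5 kcal/mol in free energy (harmonic, 1 atm) above the reactant at its lowest located minimum at ωB97M-V/def2-TZVP//B3LYP-D3(BJ)/def2-SVP in the gas phase.

Can the softest vibrations be trusted as harmonic? The treatment after Grimme places each vibration's entropy between that of a harmonic oscillator and that of a free rotor, the softer the vibration the closer to the rotor, while zero-point energy and enthalpy stay harmonic. That treatment yields a barrier that comes to 31.9 kcal/mol in free energy (low modes after Grimme, 1 atm) above the reactant at its lowest located minimum at ωB97M-V/def2-TZVP//B3LYP-D3(BJ)/def2-SVP in the gas phase.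

Is the standard state a further worry? The harmonic route at the other standard state gives a barrier that comes to 32.5 kcal/mol in free energy (harmonic, 1 M) above the reactant at its lowest located minimum at ωB97M-V/def2-TZVP//B3LYP-D3(BJ)/def2-SVP in the gas phase. The low-mode route there gives a barrier that comes to 31.9 kcal/mol in free energy (low modes after Grimme, 1 M) above the reactant at its lowest located minimum at ωB97M-V/def2-TZVP//B3LYP-D3(BJ)/def2-SVP in the gas phase.

Where does the step lead? The two ends of the path differ by a reaction energy of -18.8 kcal/mol in electronic energy between the minima at the two ends of the path at ωB97M-V/def2-TZVP//B3LYP-D3(BJ)/def2-SVP in the gas phase. The geometry method alone has a reaction energy of -16.0 kcal/mol in electronic energy between the minima at the two ends of the path at B3LYP-D3(BJ)/def2-SVP in the gas phase. The last figure to ask for is a reaction energy of -17.4 kcal/mol in electronic energy between the reactant and the product, each at its lowest located minimum at ωB97M-V/def2-TZVP//B3LYP-D3(BJ)/def2-SVP in the gas phase. The blind forecast of -20.0 kcal/mol for the reaction energy in electronic energy between the reactant and the product, each at its lowest located minimum at ωB97M-V/def2-TZVP//B3LYP-D3(BJ)/def2-SVP in the gas phase was 2.6 kcal/mol too low.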